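At the reactant end of the path, before any bond has started to change, the molecule in hand is `C[B:5](C)[CH2:4]/[CH:3]=[CH:2]\c1cccc([N+](=O)[O-])c1`, and the structure at the other end is `C[B:5](C)[C@@H:2](c1cccc([N+](=O)[O-])c1)[CH:3]=[CH2:4]`. As drawn, from left to right, this step is a 1,3-borotropic shift of an allylboron compound.

Read the reactant from the boron outward. B5 carries three carbon substituents: two methyl groups and the methylene carbon C4. It has no fourth substituent, so the boron as drawn is three-coordinate and neutral. C4 is bonded to C3, and C3 is joined by the drawn double bond to C2. C2 carries one hydrogen and an aryl ring, a phenyl ring with a nitro group in the meta position relative to C2. The nitro group is drawn with a formal plus on nitrogen and a formal minus on one oxygen, and these are the only formal charges in either structure. The chain C4, C3, C2 thus has one end that holds the boron and another end that holds the aryl ring.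

Four bonds change in the step. The bond B5-C2 forms. The bond B5-C4 breaks. C4-C3 rises to a double bond, and C3-C2 drops to a single bond. The boron atom thus passes from one end of the three-carbon chain to the other, and the double bond shifts the opposite way, in the same step.

In the product, C4 is the methylene end of a vinyl group and C3 bears one hydrogen. C2 holds four different groups: the hydrogen, the aryl ring, the dimethylboryl group and the vinyl group. It is therefore a stereocentre, and the product is drawn with one configuration at it. The reactant has no such centre. The two methyl groups on B5 stand unchanged on both sides, as do the aryl ring and its nitro group. The aryl ring stays on C2 at both ends of the path: on a doubly bonded carbon in the reactant, on a carbon with single bonds alone in the product.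

Counted from the minimum at the reactant end of the path, the energies are electronic, at B3LYP-D3(BJ)/def2-SVP in the gas phase; how far a bond has come is measured by the share made of its change in Wiberg bond order from end to end of the path. The barrier comes to 17.1 kcal/mol, the reaction energy to +5.6 kcal/mol. The saddle point in numbers: B5-C2 1.86 Å (bond order 0.55) and B5-C4 1.85 Å (bond order 0.55). On the mean the two forming and breaking bonds have come 52% of their way at the saddle point; the 52 steps of its class computed alike show a median of 54%, eight of ten between 51% and 58%: this step lies at the lower edge of that span, within a point of its end. Halved at the median of their reaction energies, +5.4 kcal/mol, these steps show a median of 53% at the saddle points of the less uphill half and of 54% in the other half: within a point of each other: in this class the two halves do not part; this step is of the more uphill half. Three classes, computed alike and ordered by their median reaction energies, each with that median and, behind it, the median of how far the bonds have come at its saddle points: 83 steps of the kind an addition of a singlet carbene to an alkyne (a cyclopropene forms): -66.5 kcal/mol, 25%; 118 steps of the kind a six-electron ring closure of a dienylketene to a cyclohexa-2,4-dienone: -28.6 kcal/mol, 27%; this step's own class, 52 steps: +5.4 kcal/mol, 54%. A next step of this step's class has 4 points to allow for around the class's median: eight of ten or more of its steps keep within that.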